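I begin with the bonds that change, and I read them off `CC(C)C[C@@H:5]1[C:1](C)=[CH:3][C:4]1=O>>CC(C)C/[CH:5]=[C:1](/C)[CH:3]=[C:4]=O`. C4-C5 breaks. C4-C3 rises to a double bond. C1-C5 rises to a double bond. C3-C1 drops to a single bond. The drawn reactant holds a four-membered ring. C1 carries a methyl group, C5 carries a branched alkyl chain, and C4 carries the oxygen. Breaking C4-C5 opens that ring, so C4 ends up doubly bonded to both C3 and its oxygen. As drawn, from left to right, this step is an electrocyclic ring opening of a cyclobutenone to a vinylketene.

One saddle point joins these two ends. How high is it? Which number do I call the barrier? What happens to that number as I change the kind of energy? I commit to one footing: the level is ωB97M-V/def2-TZVP//B3LYP-D3(BJ)/def2-SVP in the gas phase and the energies are given in electronic energy, unless something else is named; a barrier is counted from the reactant at its lowest located minimum.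

The calculation finds a barrier in electronic energy above the reactant at its lowest located minimum at ωB97M-V/def2-TZVP//B3LYP-D3(BJ)/def2-SVP in the gas phase that comes to 30.9 kcal/mol. That is my starting number, the bare one. Zero-point energy is the next term, and with it I write down a barrier in electronic energy with zero-point energy above the reactant at its lowest located minimum at ωB97M-V/def2-TZVP//B3LYP-D3(BJ)/def2-SVP in the gas phase that comes to 29.1 kcal/mol. Seen as a shift, going from electronic energy to electronic energy with zero-point energy at B3LYP-D3(BJ)/def2-SVP in the gas phase lowers the barrier, counted from the reactant at its lowest located minimum, by 1.9 kcal/mol.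

Thermal terms come next. I take enthalpy and note a barrier in enthalpy above the reactant at its lowest located minimum at ωB97M-V/def2-TZVP//B3LYP-D3(BJ)/def2-SVP in the gas phase that comes to 29.2 kcal/mol. As a shift, going from electronic energy to enthalpy at B3LYP-D3(BJ)/def2-SVP in the gas phase lowers the barrier, counted from the reactant at its lowest located minimum, by 1.7 kcal/mol.

Now the free energy, with every mode harmonic. I write down a barrier in free energy (harmonic, 1 atm) above the reactant at its lowest located minimum at ωB97M-V/def2-TZVP//B3LYP-D3(BJ)/def2-SVP in the gas phase that comes to 28.8 kcal/mol. As a shift, going from electronic energy to free energy (harmonic, 1 atm) at B3LYP-D3(BJ)/def2-SVP in the gas phase lowers the barrier, counted from the reactant at its lowest located minimum, by 2.2 kcal/mol.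

Next I change how the soft modes count. The treatment of low modes after Grimme places each vibration's entropy between that of a harmonic oscillator and that of a free rotor, closer to the rotor the softer the vibration, while zero-point energy and enthalpy stay harmonic. With that treatment I record a barrier in free energy (low modes after Grimme, 1 atm) above the reactant at its lowest located minimum at ωB97M-V/def2-TZVP//B3LYP-D3(BJ)/def2-SVP in the gas phase that comes to 28.9 kcal/mol. As a shift, going from electronic energy to free energy (low modes after Grimme, 1 atm) at B3LYP-D3(BJ)/def2-SVP in the gas phase lowers the barrier, counted from the reactant at its lowest located minimum, by 2.0 kcal/mol.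

The standard state is the last thing on my list. With harmonic modes I have a barrier in free energy (harmonic, 1 M) above the reactant at its lowest located minimum at ωB97M-V/def2-TZVP//B3LYP-D3(BJ)/def2-SVP in the gas phase that comes to 28.8 kcal/mol. With low modes after Grimme I have a barrier in free energy (low modes after Grimme, 1 M) above the reactant at its lowest located minimum at ωB97M-V/def2-TZVP//B3LYP-D3(BJ)/def2-SVP in the gas phase that comes to 28.9 kcal/mol.

That leaves the open chain at the far end of the path. The path ends at a reaction energy in electronic energy between the minima at the two ends of the path at ωB97M-V/def2-TZVP//B3LYP-D3(BJ)/def2-SVP in the gas phase that comes to 0.3 kcal/mol. I also note a reaction energy in electronic energy between the minima at the two ends of the path at B3LYP-D3(BJ)/def2-SVP in the gas phase that comes to -1.4 kcal/mol.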